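`C=[CH:9][CH:7](O)[CH:4](N)[CH:3]=O`

Student: How far does the barrier of this fragmentation depend on the level at which I take its energy?

Tutor: Begin with the ring in which the bonds change. At the saddle point the reacting atoms C3, C4, C7 and C9 form a ring of four atoms. Read them off the reactant `C=[CH:9][CH:7](O)[CH:4](N)[CH:3]=O`. C7 bears the hydroxyl group and is joined to the vinyl carbon C9. C4 bears the amino group and is joined to the aldehyde carbon C3. C7 and C4 are bonded to each other.

Now write down what has to happen for `C=[CH:9][CH:7](O)[CH:4](N)[CH:3]=O>>N/[CH:4]=[CH:7]/O.C=[CH:9][CH:3]=O`. C7-C9 breaks, and C4-C3 breaks. C3-C9 forms, which joins the vinyl group to the aldehyde carbon and gives `C=CC=O`. C7-C4 rises to a double bond, and what remains is `N/C=C/O`, with the amino group on one end and the hydroxyl group on the other. So two bonds break, one bond forms, and one molecule becomes two.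

The saddle point and the minima on both sides of it were optimised at B3LYP-D3(BJ)/def2-SVP. Each of the other levels is a single point on those structures. That leaves us with questions. What does each of the other levels do to the barrier, and by how much? How high is the barrier at each of them?

One convention before any energy: what follows is electronic energy at B3LYP-D3(BJ)/def2-SVP in the gas phase wherever nothing else is named, with each barrier counted from the minimum at the reactant end of the path.

Take the shifts before the barriers, beginning with the level whose name differs only by the missing dispersion term. For that one, set against B3LYP-D3(BJ)/def2-SVP, B3LYP/def2-SVP//B3LYP-D3(BJ)/def2-SVP moves the barrier, counted from the minimum at the reactant end of the path, by 0.4 kcal/mol, which counts as about the same, both in electronic energy in the gas phase. Then comes the level with another functional and another basis set, and there, set against B3LYP-D3(BJ)/def2-SVP, ωB97M-V/def2-TZVP//B3LYP-D3(BJ)/def2-SVP raises the barrier, counted from the minimum at the reactant end of the path, by 3.1 kcal/mol, both in electronic energy in the gas phase.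

With the shifts in hand, here are the barriers themselves in the same order of levels: keeping the structures of the saddle point and of the minima on both sides as B3LYP-D3(BJ)/def2-SVP gave them, the barrier in electronic energy above the minimum at the reactant end of the path in the gas phase is 73.5 kcal/mol at B3LYP-D3(BJ)/def2-SVP, 73.9 kcal/mol at B3LYP/def2-SVP and 76.5 kcal/mol at ωB97M-V/def2-TZVP.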